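`COc1ccccc1[S@@+:1]([CH2-:7])[CH2:4][CH3:6]>>COc1ccccc1[S:1][CH3:7].[CH2:4]=[CH2:6]`

`O=[N+]([O-])c1ccc[c:9]([S@+:1]([CH2-:7])[CH2:4][CH3:6])c1>>O=[N+]([O-])c1ccc[c:9]([S:1][CH3:7])c1.[CH2:4]=[CH2:6]`

As drawn, from left to right, either reaction is an alpha',beta elimination of a free sulfonium ylide over five centres, the ylide carbon taking the beta hydrogen, giving an alkene and a sulfide.

What stays the same in the 2-methoxyphenyl member and the 3-nitrophenyl member is the working part of the molecule. Each starts as a sulfonium ylide, neutral overall, in which S1 carries the formal plus charge and three carbon groups. One is a methylene end, C7, with the formal minus charge. The second is an ethyl group, with C4 on sulfur and C6 as its methyl end, and H6 is one of the hydrogens on C6. The third is an aryl ring. In both reactions one bond forms and two break: H6-C7 forms, while H6-C6 and C4-S1 break. C6-C4 rises to a double bond. The products are ethene, made of C4 and C6, and an aryl methyl sulfide, in which C7 and H6 are part of the new methyl group on S1.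

The one group that is changed is the aryl ring, bonded directly to S1, an atom whose bond to C4 breaks. In the 2-methoxyphenyl member, a methoxy group stands on the ring carbon next to the one bonded to sulfur. In the 3-nitrophenyl member, a nitro group stands on the ring with one ring carbon between it and the carbon bonded to sulfur. Each of these two groups sits on the ring, off the atoms whose bonds change.

At 1.0 kcal/mol or less a gap counts as too close to call; the barriers are given in electronic energy, in the gas phase; the zero of both barriers is the reactant at its lowest located minimum; the energies at both levels rest on the geometries optimised at B3LYP-D3(BJ)/def2-SVP.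

The 2-methoxyphenyl member's barrier stands at 12.3 kcal/mol and the 3-nitrophenyl member's at 13.6 kcal/mol at B3LYP/def2-SVP; the 2-methoxyphenyl member's is the lower by 1.3 kcal/mol.

At B3LYP-D3(BJ)/def2-SVP one finds a barrier of 12.5 kcal/mol for the 2-methoxyphenyl member and of 12.6 kcal/mol for the 3-nitrophenyl member; at 0.1 kcal/mol apart the two are too close to call.

From B3LYP/def2-SVP to B3LYP-D3(BJ)/def2-SVP the 2-methoxyphenyl member's barrier moves by +0.2 kcal/mol and the 3-nitrophenyl member's by -1.0 kcal/mol: the gap (the 3-nitrophenyl member's barrier less the 2-methoxyphenyl member's) goes from +1.3 kcal/mol to +0.1 kcal/mol and so moves by 1.2 kcal/mol.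

Among 51 counted pairs that 49 reactions of the class form, a barrier's move has a median size of 0.2 kcal/mol, a gap's move one of 0.4 kcal/mol, and eight of ten gaps move by no more than 0.8 kcal/mol; 26 of the pairs have a gap that is called at B3LYP/def2-SVP: at B3LYP-D3(BJ)/def2-SVP the order is kept in 14 of these, turned round in none and too close to call in 12; the class's count takes in this pair too.

With a further pair of the class in view, take the gap at B3LYP/def2-SVP as the estimate of the gap at B3LYP-D3(BJ)/def2-SVP, usually to within 0.8 kcal/mol; the barriers themselves move no further in this class: 0.2 kcal/mol in the median against 0.4 kcal/mol; what is counted is what the change of level does to a pair's gap, not the error of either level.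

With 1.2 kcal/mol, the move of this pair's gap lies beyond the allowance of 0.8 kcal/mol; and the order that is called at B3LYP/def2-SVP cannot be called at B3LYP-D3(BJ)/def2-SVP.

How often such an estimate holds was counted on some computed cases of the class; for further cases it may hold less often.

With the geometries unchanged, a better level, ωB97M-V/def2-TZVP, gives barriers of 21.5 kcal/mol for the 2-methoxyphenyl member and 20.9 kcal/mol for the 3-nitrophenyl member.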